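Notes to self on this step. The forecaster could see the structures, the bonds that change, the level, the medium and the question asked; it could see no number from the calculation.

The step as drawn: `COC(=O)[C@@:9]12[C@H](c3cccs3)C[C@@H:8]([CH:7]=[CH:5]1)[O:6][C:2]2=O>>COC(=O)[C:9]1=[CH:5][CH:7]=[CH:8]C[C@H]1c1cccs1.O=[C:2]=[O:6]`.

The step drawn here, read from left to right, is a retro-Diels-Alder loss of carbon dioxide from the bicyclic adduct of a 2-pyrone and an alkene.

Reading the left side: C9 and C8 are the two bridgeheads of a bicyclic skeleton, and three bridges link them. One bridge is the alkene C5-C7. Another is the lactone unit, with C2 attached to C9 and O6 attached to C8. The third is a pair of saturated carbons, one of them carrying the thiophene ring. C9 is quaternary and also bears the methyl ester group. On the right side stand carbon dioxide and a six-membered ring with two double bonds, still carrying the ester group and the thiophene ring. Two bonds break, C9-C2 and C8-O6. C9-C5 rises to a double bond. C7-C8 rises to a double bond. C5-C7 drops to a single bond. O6-C2 rises to a double bond in the carbon dioxide.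

Now the forecast, starting with the energy. The forecaster reasoned that the barrier should come from stretching two bonds at once. It thought that the ester group on C9 should stabilise the electron density developing at that carbon. It also thought that the leaving fragment would already be a linear molecule once the bonds lengthened. It reasoned that both effects would ease the climb.

On the geometry, the forecaster reasoned that C9-C2 should be the more stretched of the two bonds because the ester group and the carbonyl forming at C2 would help it to break. The forecaster thought that C8-O6 should lag slightly because its oxygen already belongs to the carbonyl system of the lactone. From these stretches the forecaster judged that the transition state would be central, neither clearly early nor clearly late.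

On to the optimised saddle point, one bond at a time. The carbon-carbon bond of the lactone bridge starts from a C9-C2 distance of 1.54 Å at the reactant end of the path and arrives at a C9-C2 distance of 1.82 Å at the transition state. The forecast of 2.25 Å for C9-C2 is 0.43 Å longer than the calculated value.

For the carbon-oxygen bond of the bridge, the calculation has a C8-O6 distance of 1.45 Å at the reactant end of the path and then a C8-O6 distance of 2.16 Å at the transition state. The forecast of 2.10 Å for C8-O6 is 0.06 Å shorter than the calculated value and counts as a hit.

Bond orders come next, and the charges are IAO charges and the bond orders are of Wiberg's kind, in the IAO basis, at B3LYP-D3(BJ)/def2-SVP. The saddle point has C9-C2 with a bond order of 0.56 at the transition state and C8-O6 with a bond order of 0.27. C9-C2 has covered 39% of the way to its product bond order, and C8-O6 has covered 70% of the way to its product bond order. On average the two breaking bonds stand at 54% of their change in bond order. The blind forecast that the transition state would be central holds: the saddle point is central.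

Now the relation between the two breaking bonds. C8-O6 is further along than C9-C2 at the transition state. The blind forecast that C9-C2 would be the more stretched bond, with C8-O6 lagging, does not hold. As for the sequence, along the path C8-O6 changes before C9-C2. Seen whole, the path has a single stage.

Elsewhere in the ring the saddle point has C9-C5 with a bond order of 1.22 at the transition state, C7-C8 with a bond order of 1.40 and C5-C7 with a bond order of 1.48. Inside the departing unit the calculation has O6-C2 with a bond order of 1.51.

Then the charges on that unit, each at the two points of the path. The lactone oxygen carries a charge of -0.34 e on O6 at the reactant end of the path and then a charge of -0.44 e on O6 at the transition state. Its carbonyl carbon carries a charge of 0.51 e on C2 at the reactant end of the path and then a charge of 0.53 e on C2 at the transition state.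

The energies remain, and what follows is enthalpy at ωB97M-V/def2-TZVP on geometries from B3LYP-D3(BJ)/def2-SVP in the gas phase wherever nothing else is named, with each barrier counted from the minimum at the reactant end of the path. For the step as a whole the calculation has a -11.1 kcal/mol reaction energy in enthalpy between the minima at the two ends of the path at ωB97M-V/def2-TZVP//B3LYP-D3(BJ)/def2-SVP in the gas phase. Between those two ends stands a barrier in enthalpy above the minimum at the reactant end of the path at ωB97M-V/def2-TZVP//B3LYP-D3(BJ)/def2-SVP in the gas phase that comes to 34.7 kcal/mol. The blind forecast of 30.0 kcal/mol for the barrier in enthalpy above the minimum at the reactant end of the path at ωB97M-V/def2-TZVP//B3LYP-D3(BJ)/def2-SVP in the gas phase lies 4.7 kcal/mol under the calculated value.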